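`CS[c:5]1o[cH:4][cH:6][cH:8]1.C/[CH:1]=[CH:7]/C=O`

Student: If I swap the ethyl group on C5 of the furan for a methylthio group, what happens to the reaction with the unsaturated aldehyde?

Tutor: Start with what the drawings show. The two furans are `CS[c:5]1[cH:8][cH:6][cH:4]o1` and `CC[c:5]1[cH:8][cH:6][cH:4]o1`, and each meets the same partner, `C/[CH:1]=[CH:7]/C=O`. In each furan, C5 and C4 are the two ring carbons joined to the ring oxygen, C8 is attached to C5, and C6 is attached to C4. C5 carries the varied group, and C4 carries hydrogen. In the partner, C1 carries the methyl group and C7 carries the aldehyde group. The two new bonds are C5-C1 and C4-C7. C8-C6 rises to a double bond, while C5-C8, C6-C4 and C1-C7 each drop to a single bond. The varied group stands directly on an atom that gains a bond.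

What would one expect from these structures? The forecaster reasoned that a group on C5 would matter through the push of C5 toward C1. It thought the ethyl group would be a weak donor. The forecaster argued that a sulfur lone pair would conjugate well with the ring. It expected sulfur to stabilise positive character at C5 better than an alkyl chain could. The forecaster concluded that the methylthio furan would have the lower barrier, and it guessed a definite size for the gap.

Barriers are counted from the separated molecules; unless something else is named they are given in electronic energy, in the gas phase, at ωB97M-V/def2-TZVP//B3LYP-D3(BJ)/def2-SVP. The members are compared by their endo transition states, and the exo ones are left out. The blind forecast that the methylthio member would have the lower barrier does not hold: the barrier in electronic energy above the separated molecules at ωB97M-V/def2-TZVP//B3LYP-D3(BJ)/def2-SVP in the gas phase for the methylthio member, 22.9 kcal/mol, is higher than that for the ethyl member, 21.4 kcal/mol. As for the size of the gap, the blind forecast of 2.0 kcal/mol for the gap by which the methylthio member would lie below the other, both barriers taken in electronic energy above the separated molecules at ωB97M-V/def2-TZVP//B3LYP-D3(BJ)/def2-SVP in the gas phase, came out 3.5 kcal/mol too large. In the calculation, the barrier in electronic energy above the separated molecules at ωB97M-V/def2-TZVP//B3LYP-D3(BJ)/def2-SVP in the gas phase of the methylthio member lies 1.5 kcal/mol above that of the ethyl member.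

Now the transition states, taken bond by bond. The group stands on C5. The bond to ask about next is C5-C1. C5-C1 at the transition state of the methylthio member, 1.99 Å, is longer than that bond at the transition state of the ethyl member, 1.94 Å. Then comes the bond at the other end of the furan: C4-C7 at the transition state of the methylthio member, 2.26 Å, is shorter than that bond at the transition state of the ethyl member, 2.37 Å. For the methylthio member alone, C4-C7 at the transition state of the methylthio member, 2.26 Å, is longer than C5-C1, 1.99 Å. For the ethyl member alone, C5-C1 at the transition state of the ethyl member, 1.94 Å, is shorter than C4-C7, 2.37 Å, and at the transition state of the ethyl member, C4-C7 is less advanced than C5-C1.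

Next, how far have the bonds come? Here bond orders are Wiberg bond orders in the IAO basis, at B3LYP-D3(BJ)/def2-SVP. The mean share of their change in bond order that the two forming bonds have made at the transition state of the ethyl member, 45%, and that at the transition state of the methylthio member, 48%, are about the same. How evenly do the two bonds change? The synchronicity at the transition state of the methylthio member, 0.81, is larger than that at the transition state of the ethyl member, 0.70. And where does the saddle point stand on the path? The transition state is central in both members. Where does the step end? The reaction energy in electronic energy between the separate, relaxed molecules of the two sides at ωB97M-V/def2-TZVP//B3LYP-D3(BJ)/def2-SVP in the gas phase for the methylthio member, -11.7 kcal/mol, is lower than that for the ethyl member, -9.5 kcal/mol.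

Does the C4-C7 distance at the transition state go along with the barrier in this pair?

In this pair the lower barrier in electronic energy above the separated molecules at ωB97M-V/def2-TZVP//B3LYP-D3(BJ)/def2-SVP in the gas phase goes with the longer C4-C7 distance at the transition state.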